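`CC(C)(C)[N+:8]([B-:9](F)(F)[CH2:5][CH:7]=[CH2:3])=[CH2:1]`

How high is the barrier of this boron-to-carbon transfer with a tert-butyl group on N8, and how high with a (methoxycarbonyl)methyl group in that position? The tert-butyl member runs as `CC(C)(C)[N+:8]([B-:9](F)(F)[CH2:5][CH:7]=[CH2:3])=[CH2:1]>>CC(C)(C)[N:8]([B:9](F)F)[CH2:1][CH2:3][CH:7]=[CH2:5]`, and the (methoxycarbonyl)methyl member as `COC(=O)C[N+:8]([B-:9](F)(F)[CH2:5][CH:7]=[CH2:3])=[CH2:1]>>COC(=O)C[N:8]([B:9](F)F)[CH2:1][CH2:3][CH:7]=[CH2:5]`. In each, a three-carbon chain hangs on B9 through C5, and its far end, C3, reaches for C1. C3-C1 forms and C5-B9 breaks. Along the chain, C7-C5 rises to a double bond and C3-C7 drops to a single bond, while N8-C1 also drops to a single bond.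

The two reactions differ in the group on N8 and in nothing else. N8 belongs to the ring of six atoms in which these bonds change, yet as drawn it neither gains nor loses a neighbour. It is bonded directly to C1, which gains a bond, and to B9, which loses one. The group therefore stands one atom away from both reacting centres. Two questions are open. How strongly does the barrier respond to the exchange? And do the bonds at these two neighbouring atoms respond alike?

For the energies, what follows is electronic energy at ωB97M-V/def2-TZVP on geometries from B3LYP-D3(BJ)/def2-SVP in the gas phase, with each barrier counted from the reactant at its lowest located minimum, wherever nothing else is named. The members are compared by their boat transition states, and the chair ones are left out. Going from the (methoxycarbonyl)methyl member to the tert-butyl member raises the barrier in electronic energy above the reactant at its lowest located minimum at ωB97M-V/def2-TZVP//B3LYP-D3(BJ)/def2-SVP in the gas phase by 4.9 kcal/mol, from 13.7 kcal/mol to 18.6 kcal/mol.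

The two transition states come next, and for them the bond orders are of Wiberg's kind, in the IAO basis and the charges are IAO charges, at B3LYP-D3(BJ)/def2-SVP. N8, which bears the group, is bonded to B9, and the bond to ask about is C5-B9. The share of its change in bond order that C5-B9 has made at the transition state of the tert-butyl member, 44%, is larger than that at the transition state of the (methoxycarbonyl)methyl member, 37%. Within the tert-butyl member, the new bond can be set beside the breaking one: at the transition state of the tert-butyl member, C5-B9 and C3-C1 are about equally far along. What of the forming bond across the two members, and of the charges on the reacting atoms? The two members are about the same in the share of its change in bond order that C3-C1 has made, the charge on C3, the charge on C5, the charge on B9 and the charge on C1, all at the transition state.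

Where does the step end? The products are `[CH2:5]=[CH:7][CH2:3][CH2:1][N:8]([B:9](F)F)C(C)(C)C` and `[CH2:5]=[CH:7][CH2:3][CH2:1][N:8](CC(=O)OC)[B:9](F)F`, each with the chain now on C1 and with B9 bonded to N8 and to its two fluorine atoms. For these end points, the reaction energy in electronic energy between the reactant and the product, each at its lowest located minimum at ωB97M-V/def2-TZVP//B3LYP-D3(BJ)/def2-SVP in the gas phase for the (methoxycarbonyl)methyl member, -27.6 kcal/mol, is lower than that for the tert-butyl member, -22.4 kcal/mol. A last look goes to the level of the geometries themselves: the barrier in electronic energy above the reactant at its lowest located minimum at B3LYP-D3(BJ)/def2-SVP in the gas phase for the (methoxycarbonyl)methyl member, 10.6 kcal/mol, is lower than that for the tert-butyl member, 13.9 kcal/mol.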